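The bonds to be made and broken can be read from the drawing `Fc1ccccc1/[CH:3]=[CH:4]\[CH2:8][O:5][CH:6]=[CH2:9]>>Fc1ccccc1[C@H:3]([CH2:9][CH:6]=[O:5])[CH:4]=[CH2:8]`: C9-C3 forms and O5-C8 breaks. The step drawn here, read from left to right, is a Claisen-type [3,3]-sigmatropic rearrangement of an allyl vinyl or allyl aryl ether, sulfide or amine. The reactant `[CH2:9]=[CH:6][O:5][CH2:8]/[CH:4]=[CH:3]\c1ccccc1F` is an ether in which O5 carries two different carbon chains. On one side stands a vinyl group, with C6 double-bonded to the terminal methylene C9. On the other stands the methylene C8, joined to C4 of the double bond C4-C3. That double bond is drawn cis, with the ring on C3 and C8 on C4 on one side. C3 bears one hydrogen and a phenyl ring with fluorine at the ortho position. C6-O5 rises to a double bond, and C8-C4 rises to a double bond. C9-C6 drops to a single bond, and C4-C3 drops to a single bond. At the saddle point the reacting atoms form a ring of six atoms, in a chair. The product `[CH2:8]=[CH:4][C@@H:3]([CH2:9][CH:6]=[O:5])c1ccccc1F` is an aldehyde, with C6 as the carbonyl carbon and O5 as its oxygen. C9 is a methylene between that carbonyl carbon and C3. C3 carries hydrogen, the aryl ring, C9 and C4, and is a stereocentre with the configuration as drawn. C4 and C8 make up a vinyl group, with C8 as its terminal methylene. The structures are the gas-phase ones throughout, and a solvent model is laid on them in single-point calculations; the zero of every barrier is the reactant at its lowest located minimum; barriers are told in electronic energy, at B3LYP-D3(BJ)/def2-SVP. For this step a barrier of 29.4 kcal/mol in the gas phase stands beside one of 27.9 kcal/mol in a conductor-like polarizable continuum model of acetonitrile: the change of medium shifts the barrier by -1.5 kcal/mol. Among the steps counted for the class, 2,229 in all, the median of the shifts is -1.2 kcal/mol, and -2.1 kcal/mol to -0.2 kcal/mol is the span of eight in ten; this step, itself counted, lies within that span. When a further step of the class is taken up, take 1.2 kcal/mol off its barrier in the gas phase to estimate the one in the conductor-like model of acetonitrile, plus or minus 1.0 kcal/mol, the farthest that the span runs from its median; the margin tells how well the one medium's barrier can stand in for the other's, nothing on the continuum model's accuracy; with 1.0 kcal/mol of margin on 1.2 kcal/mol, eight cases of ten share the sign of the shift, while its size runs from -2.1 kcal/mol to -0.2 kcal/mol. Taking this step as the case, 29.4 kcal/mol less 1.2 kcal/mol is 28.2 kcal/mol, while the conductor-like model of acetonitrile gives 27.9 kcal/mol; the gap, 0.3 kcal/mol, lies inside the margin; without the 1.2 kcal/mol of the rule the gap is 1.5 kcal/mol.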